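`C=C[N:5]=[N+:1]=[N-:3].COC(=O)C[C:7]#[C:9]C`

Which bonds have to be made and broken in this step, with N5-C7 and N3-C9 as the candidates for new bonds: `C=C[N:5]=[N+:1]=[N-:3].COC(=O)C[C:7]#[C:9]C>>C=C[n:5]1[n:1][n:3][c:9](C)[c:7]1CC(=O)OC`?

The step drawn here, read from left to right, is a 1,3-dipolar cycloaddition of an azide to an alkyne. On the left stands an azide, a chain of three nitrogens, N5, N1 and N3, drawn with a formal plus charge on N1 and a formal minus charge on N3. N5 carries a vinyl group, and N3 is the bare end of the chain. Its partner is an alkyne whose triple bond runs between C7 and C9. C9 carries a methyl group, while C7 carries a methylene group, which is bonded to the carbonyl carbon of a methyl ester. On the right stands one molecule, a five-membered ring of N5, N1, N3, C9 and C7, with its three nitrogens in a row and no formal charges. Two new bonds join the partners. N5-C7 forms, placing the nitrogen with the vinyl group next to the carbon with the ester arm. N3-C9 forms, placing the bare nitrogen next to the carbon with the methyl group. The drawing breaks no bond outright. C7-C9, a triple bond on the left, is a ring bond on the right, and N1-N3 and N1-N5, drawn double on the left, are ring bonds on the right as well.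

For both reaction energies the reactant side's energy is taken off the product side's: a difference between the separate, relaxed molecules of the two sides; in this class two molecules become one; energies, geometries and harmonic frequencies alike come from B3LYP-D3(BJ)/def2-SVP, gas phase; free energies are for ideal gases at 298.15 K, each species at 1 atm. The correction of this step is +19.4 kcal/mol: its reaction energy is -72.0 kcal/mol in electronic energy and -52.6 kcal/mol in free energy. Two molecules end as one, so free motion has turned into vibration: the entropy term alone comes to +15.9 kcal/mol; beside the entropy term stands +3.5 kcal/mol of zero-point energy and thermal enthalpy. Whatever the class, over 22,021 computed steps in which two molecules become one, the largest with 28 non-hydrogen atoms, the median correction is +18.1 kcal/mol, four in five from +16.1 kcal/mol to +19.7 kcal/mol; where no class is known, add 18.1 kcal/mol to the electronic reaction energy and keep a margin of 2.0 kcal/mol. That margin comes from the classes counted, most of them cycloadditions, and does not hold for every class: many steps that join two molecules add only about 15 kcal/mol. Narrowed to this class (427 counted steps) the median correction is +18.3 kcal/mol and four in five fall between +16.9 kcal/mol and +19.8 kcal/mol; this step lies inside that range. The finer rule puts the reaction energy in free energy of a further step of the class at its electronic reaction energy plus 18.3 kcal/mol, margin 1.5 kcal/mol (how far that range reaches from its median); a margin here is on the correction alone, not on the reaction energy's own accuracy. This step by the coarser rule: -53.9 kcal/mol, against -52.6 kcal/mol from the calculation, a gap of 1.3 kcal/mol, inside that rule's margin of 2.0 kcal/mol. The class's rule, worked likewise: -72.0 kcal/mol plus 18.3 kcal/mol gives -53.7 kcal/mol, 1.1 kcal/mol from the computed -52.6 kcal/mol, inside the class's margin of 1.5 kcal/mol; of the two the class's rule lands nearer.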